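Question: which bonds change in this step, and what stands at each reacting atom? The ring of atoms in which the bonds change, at the saddle point of `[H]/N=[CH:1]\[CH:5](NC)[CH2:8][O:2]N>>CN[CH:5]=[CH2:8].[H]/N=[CH:1]\[O:2]N`, holds four atoms: C1, O2, C8 and C5. The class of this step gathers steps that start from one molecule, drawn from two public data sets and recomputed at one level, in each of which, as here, a carbon-oxygen bond forms, a carbon-carbon bond breaks, a carbon-oxygen bond breaks and a carbon-carbon single bond becomes a double bond. The sorting looks at the changing bonds and at which of them share an atom, at nothing beyond in the molecule; the members hold up to 10 non-hydrogen atoms.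

The reactant, `[H]/N=[CH:1]\[CH:5]([CH2:8][O:2]N)NC`, is an open chain with no ring as drawn, and neither it nor either product carries a formal charge. C1 is an imine carbon: it bears one hydrogen, a double bond to a nitrogen that carries one hydrogen, and a single bond to C5. C5 is the branch point of the chain, bearing one hydrogen and a methylamino group and linking C1 to C8. C8 is a methylene carbon joined to O2, and O2 bears an amino group. In the step, the new bond C1-O2 forms between the imine carbon and the oxygen. C5-C1 breaks and C8-O2 breaks, which splits the chain into two molecules. C5-C8 rises to a double bond. One product, `[CH2:8]=[CH:5]NC`, has this new carbon-carbon double bond, with the methylamino group on C5 and C8 as its methylene end. The other, `[H]/N=[CH:1]\[O:2]N`, has C1 bearing O2 where C5 stood.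

B3LYP-D3(BJ)/def2-SVP, gas phase, for energies, geometries and harmonic frequencies alike; in this class one molecule passes through the saddle point, and both barriers count from the minimum at the reactant end of the path. A barrier with zero-point energy is the electronic barrier plus the change in the energy that vibrations retain at absolute zero. This step's barrier: 69.0 kcal/mol in electronic energy, 65.3 kcal/mol with zero-point energy; the correction is -3.7 kcal/mol. 325 of this class's steps give a median correction of -3.1 kcal/mol; their middle four fifths span -4.3 kcal/mol to -2.0 kcal/mol; the step told here lies inside that range. The rule to carry over: electronic barrier less 3.1 kcal/mol gives the barrier with zero-point energy, within 1.2 kcal/mol for at least four in five counted steps. Here: 69.0 kcal/mol less 3.1 kcal/mol leaves 65.9 kcal/mol, against 65.3 kcal/mol computed: 0.6 kcal/mol apart, inside the margin. B3LYP-D3(BJ)/def2-SVP puts this step's electronic barrier too low: on the same geometries ωB97M-V/def2-TZVP gives 76.0 kcal/mol.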